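How far have the two new bonds come at the transition state of this step? Here is the step as drawn: `C/[N+:1]([CH2-:2])=[CH:4]\C#N.COC[N:5]=[CH2:3]>>COC[N:5]1[CH2:2][N:1](C)[C@H:4](C#N)[CH2:3]1`.

As drawn, from left to right, this step is a 1,3-dipolar cycloaddition of an azomethine ylide to an imine.

Partner A is `[CH2-:2]/[N+:1](C)=[CH:4]/C#N`, which bears N1, C2 and C4, and partner B is `[CH2:3]=[N:5]COC`, which bears C3 and N5.

Read the drawing with me. What has to form? C4-C3 and C2-N5 are the two new bonds. The product is a five-membered ring. What else does the drawing demand? C3-N5 drops to a single bond, and so does N1-C4. And what sits on the reacting atoms? C4 carries the cyano group, N5 carries the methoxymethyl group, and N1 carries a methyl group, while C2 and C3 are methylene ends. Partner A is drawn with a formal positive charge on N1 and a formal negative charge on C2. So you have two questions to keep in mind: which partner gives electrons, and how far has each bond come?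

Take the electrons. Start with the frontier orbitals, where the gap from the HOMO of partner A to the LUMO of partner B at B3LYP-D3(BJ)/def2-SVP, 4.7 eV, is smaller than the gap from the HOMO of partner B to the LUMO of partner A at B3LYP-D3(BJ)/def2-SVP, 5.5 eV. Now follow the charge. For that question, charges are IAO charges and bond orders are Wiberg bond orders in the IAO basis, at B3LYP-D3(BJ)/def2-SVP. Partner A has given up 0.12 e of charge at the transition state, and partner B has taken up 0.12 e of charge at the transition state.

Next, go to the saddle point itself, which has a single imaginary frequency of 307i cm-1. Its shape is endo. The optimised structure has C4-C3 at 2.34 Å and C2-N5 at 2.18 Å at the transition state. Compare C4-C3 measuring 1.56 Å at the product end of the path and C2-N5 measuring 1.48 Å.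

Now for the progress of each bond. C4-C3 stands at 29% of its change in bond order at the transition state, and C2-N5 stands at 30% of its change in bond order. At the transition state, C2-N5 and C4-C3 are about equally far along. What about the neighbouring bonds? There you read C3-N5 with a bond order of 1.61 at the transition state and C2-N1 with a bond order of 1.42. Where does this point lie between the two ends? The two forming bonds have made 30% of their change in bond order on average, and the transition state is early. The path runs in one stage.

How high is the climb? The level is ωB97M-V/def2-TZVP//B3LYP-D3(BJ)/def2-SVP in the gas phase, the energies are given in free energy (low modes after Grimme, 1 atm) and a barrier is counted from the complex of the two partners, unless something else is named. The calculation gives a 7.4 kcal/mol barrier above the complex of the two partners, in free energy (low modes after Grimme, 1 atm) at ωB97M-V/def2-TZVP//B3LYP-D3(BJ)/def2-SVP in the gas phase.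

And where does the step end? The path closes with a reaction energy of -40.6 kcal/mol between the minima at the two ends of the path, in free energy (low modes after Grimme, 1 atm) at ωB97M-V/def2-TZVP//B3LYP-D3(BJ)/def2-SVP in the gas phase.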